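Question: for the fragmentation `C1[N:8]([CH:3]2[CH2:7][CH2:9]2)[CH2:2]1>>[CH3:9][CH:3]=[CH2:7].C1[N:8]=[CH:2]1`, what would somebody who sees only the structures forecast for the transition state and the barrier, and what does the calculation give?

The forecaster thought of a cyclic fragmentation in which the three-membered carbon ring would play the part of an alkene. The forecaster reasoned that breaking open the carbon ring should help the step. It argued that the nitrogen ring would have to take up a double bond and that this should be costly. It reasoned further that a ring bond should be a weaker source of electrons than a true double bond, so that the reorganisation would cost more than in an ordinary fragmentation of this kind. The barrier was therefore expected to be above that of the ordinary case. For the geometry, the forecaster pictured the hydrogen about equally distant from its two carbons, with its old bond expected to be stretched beyond a normal one. The ring bond C7-C9 was expected to be opened but still interacting. The forecaster judged that the ring bonds should give up their electrons readily while the new nitrogen ring should be hard to form, so that the transition state should be central.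

The drawn structures say the following. The reactant `[CH2:9]1[CH2:7][CH:3]1[N:8]1C[CH2:2]1` joins two three-membered rings through C3-N8. In the products `[CH2:7]=[CH:3][CH3:9]` and `[CH:2]1=[N:8]C1`, C9-H2 forms, while C2-H2, C3-N8 and C7-C9 break. N8-C2 rises to a double bond, and C7-C3 rises to a double bond. The reacting atoms H2, C2, N8, C3, C7 and C9 make a ring of six atoms at the transition state.

The data set of Grambow, Pattanaik and Green reports no path followed down from this saddle point; it checked that the motion of the imaginary mode fits the bonds that change. The saddle point and the energies at B97-D3/def2-mSVP are the set's: electronic energies in the gas phase, each side as the set optimised it, the molecules of a side together as one complex. Ours, at B3LYP-D3(BJ)/def2-SVP on the set's geometries, are the bond orders (Wiberg, IAO basis), the IAO charges and any energy named at that level.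

The reactant has C2-H2 measuring 1.09 Å in the reactant, C3-N8 measuring 1.44 Å and C7-C9 measuring 1.51 Å. The saddle point shows 1.40 Å for C9-H2 and 1.33 Å for C2-H2 and 1.79 Å for C3-N8 and 2.27 Å for C7-C9 at the transition state. On the hydrogen's two bonds: C9-H2 at the transition state, 1.40 Å, is longer than C2-H2, 1.33 Å. The bond orders there give C9-H2 with a bond order of 0.44 at the transition state and C2-H2 with a bond order of 0.50. The two heavy-atom bonds come next: the bond order of C3-N8 at the transition state, 0.60, is larger than that of C7-C9, 0.36. The bonds that become double appear as N8-C2 with a bond order of 1.21 at the transition state and C7-C3 with a bond order of 1.37. On how far the hydrogen's bonds have come: at the transition state, C2-H2 and C9-H2 are about equally far along. On the carbon ring bond: C7-C9 has made 64% of its change in bond order at the transition state, and at the transition state, C3-N8 is less advanced than C7-C9. Over all four: the four forming and breaking bonds have made 50% of their change in bond order on average at the transition state. The hydrogen carries a charge of 0.12 e on H2 in the reactant and a charge of 0.11 e on H2 at the transition state. The mode at the saddle point has a single imaginary frequency of 1123i cm-1.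

For the energies, the calculation gives a 73.8 kcal/mol barrier above the reactant. It also gives a reaction energy of 15.3 kcal/mol. For the back reaction it gives a reverse barrier above the products' complex that comes to 58.4 kcal/mol.

Now the verdicts. On the position of the transition state: the blind forecast that the transition state would be central holds: the transition state is central. On the breaking bond to hydrogen: the blind forecast of 1.38 Å for C2-H2 at the transition state was 0.05 Å too long, which counts as a hit. On the ring bond: the forecast of 2.05 Å for C7-C9 was 0.22 Å too short. On the height: the blind forecast of 48.0 kcal/mol for the barrier was 25.8 kcal/mol too low.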